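How far does the barrier of this step differ from one level of theory to another?

Let us start from the drawing: `[CH:9]#[N+:7][S-:1].C[C:3](C)=[CH:4]c1cccc(F)c1>>C[C:3]1(C)[CH:9]=[N:7][S:1][C@@H:4]1c1cccc(F)c1`. In the left molecule, C9 carries a single hydrogen and is triply bonded to N7. N7 bears a positive formal charge and is joined to S1, which bears a negative formal charge. In the right molecule, C3 carries two methyl groups and is doubly bonded to C4, and C4 carries one hydrogen and a fluorophenyl group. Two bonds form, C9-C3 and S1-C4, and a five-membered ring of C3, C9, N7, S1 and C4 is drawn in the product. C3-C4 drops to a single bond, and C9-N7 is drawn as a double bond in the product.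

As drawn, from left to right, this step is a 1,3-dipolar cycloaddition of a nitrile sulfide to an alkene.

The saddle point and the minima on both sides were optimised at B3LYP-D3(BJ)/def2-SVP in the gas phase, and every other level is a single point on those structures. How high is the saddle point at each level? And how far does each level stand from the geometry's own?

Unless something else is named, an energy here is an electronic energy at B3LYP-D3(BJ)/def2-SVP in the gas phase, and a barrier is counted from the separated molecules. The calculation assigns the step a barrier in electronic energy above the separated molecules at B3LYP-D3(BJ)/def2-SVP in the gas phase that comes to 6.3 kcal/mol. Two single points share one basis set, and the first of them carries a barrier in electronic energy above the separated molecules at B3LYP/6-31G(d)//B3LYP-D3(BJ)/def2-SVP in the gas phase that comes to 15.3 kcal/mol. Its partner on that basis set carries a barrier in electronic energy above the separated molecules at B3LYP-D3(BJ)/6-31G(d)//B3LYP-D3(BJ)/def2-SVP in the gas phase that comes to 6.0 kcal/mol. Three levels share a second basis set, and the opening one of these yields a barrier in electronic energy above the separated molecules at B3LYP-D3(BJ)/def2-TZVP//B3LYP-D3(BJ)/def2-SVP in the gas phase that comes to 8.6 kcal/mol. Another functional on that basis set yields a barrier in electronic energy above the separated molecules at PBE0-D3(BJ)/def2-TZVP//B3LYP-D3(BJ)/def2-SVP in the gas phase that comes to 8.1 kcal/mol, and a third one yields a barrier in electronic energy above the separated molecules at ωB97M-V/def2-TZVP//B3LYP-D3(BJ)/def2-SVP in the gas phase that comes to 12.1 kcal/mol.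

Now the other end of the path: where does the product stand against the separated molecules? The geometry's own level assigns a reaction energy of -43.2 kcal/mol in electronic energy between the separate, relaxed molecules of the two sides at B3LYP-D3(BJ)/def2-SVP in the gas phase. In the same order, the two levels on the shared basis set report a reaction energy of -34.4 kcal/mol in electronic energy between the separate, relaxed molecules of the two sides at B3LYP/6-31G(d)//B3LYP-D3(BJ)/def2-SVP in the gas phase and a reaction energy of -44.6 kcal/mol in electronic energy between the separate, relaxed molecules of the two sides at B3LYP-D3(BJ)/6-31G(d)//B3LYP-D3(BJ)/def2-SVP in the gas phase. The next two single points report a reaction energy of -40.2 kcal/mol in electronic energy between the separate, relaxed molecules of the two sides at B3LYP-D3(BJ)/def2-TZVP//B3LYP-D3(BJ)/def2-SVP in the gas phase and a reaction energy of -50.6 kcal/mol in electronic energy between the separate, relaxed molecules of the two sides at PBE0-D3(BJ)/def2-TZVP//B3LYP-D3(BJ)/def2-SVP in the gas phase. The last one reports a reaction energy of -51.2 kcal/mol in electronic energy between the separate, relaxed molecules of the two sides at ωB97M-V/def2-TZVP//B3LYP-D3(BJ)/def2-SVP in the gas phase.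

Now set each barrier against the geometry's own level, keeping that order. For the opening level, in electronic energy in the gas phase, the change from B3LYP-D3(BJ)/def2-SVP to B3LYP/6-31G(d)//B3LYP-D3(BJ)/def2-SVP raises the barrier, counted from the separated molecules, by 9.0 kcal/mol. For its partner, in electronic energy in the gas phase, the change from B3LYP-D3(BJ)/def2-SVP to B3LYP-D3(BJ)/6-31G(d)//B3LYP-D3(BJ)/def2-SVP moves the barrier, counted from the separated molecules, by 0.2 kcal/mol, which counts as about the same. On the second basis set, in electronic energy in the gas phase, the change from B3LYP-D3(BJ)/def2-SVP to B3LYP-D3(BJ)/def2-TZVP//B3LYP-D3(BJ)/def2-SVP raises the barrier, counted from the separated molecules, by 2.4 kcal/mol. With the next functional, in electronic energy in the gas phase, the change from B3LYP-D3(BJ)/def2-SVP to PBE0-D3(BJ)/def2-TZVP//B3LYP-D3(BJ)/def2-SVP raises the barrier, counted from the separated molecules, by 1.9 kcal/mol. Finally, in electronic energy in the gas phase, the change from B3LYP-D3(BJ)/def2-SVP to ωB97M-V/def2-TZVP//B3LYP-D3(BJ)/def2-SVP raises the barrier, counted from the separated molecules, by 5.8 kcal/mol.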